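In `CC(=O)c1ccc([C:3](=[O:4])/[CH:1]=[C:8](/C)[O:9][SiH3:7])cc1>>CC(=O)c1ccc(/[C:3]([O:4][SiH3:7])=[CH:1]/[C:8](C)=[O:9])cc1` you have one bond to make, O4-Si7, and one bond to break, O9-Si7. The step drawn here, read from left to right, is a 1,5-shift of a silyl group between the two oxygens of a silyl enol ether of a 1,3-dicarbonyl compound. So what do you have on the left? You have one molecule, built on a benzene ring with two substituents para to each other. One of them is an acetyl group, and you can leave it aside: none of its bonds changes in this step. The other is the chain that reacts. Start at C3, the ketone carbon attached to the ring. C3 carries O4 through a double bond, and its remaining neighbours are the ring and C1. What is C1? It is a vinylic carbon with one hydrogen, joined to C3 by a single bond and to C8 by a double bond. C8 bears a methyl group and O9, and O9 is the enol ether oxygen, singly bonded to C8 and to Si7. And Si7? It bears three hydrogens and O9. O4, by contrast, is a carbonyl oxygen bonded to C3 alone. Four other bonds change order as well. C3-C1 rises to a double bond, and C1-C8 drops to a single bond. C8-O9 rises to a double bond, and O4-C3 drops to a single bond. What is new in the product? The silyl group now stands on O4, C3 bears that oxygen, the ring and a double bond to C1, and C8 is a ketone carbon carrying its methyl group and O9. Both barriers are electronic energies in the gas phase, counted from the reactant at its lowest located minimum, on geometries from B3LYP-D3(BJ)/def2-SVP. This step's barrier reads 4.5 kcal/mol at B3LYP-D3(BJ)/def2-SVP and 4.6 kcal/mol at B3LYP-D3(BJ)/def2-TZVP, a move by +0.1 kcal/mol. For that change the class's median is +0.8 kcal/mol over 49 steps computed alike; eight of ten lie between +0.2 kcal/mol and +1.5 kcal/mol; this step lies under the lower end of that span. A next step of this class computed alike: its barrier at B3LYP-D3(BJ)/def2-SVP plus the class's median, give or take 0.7 kcal/mol, is what to expect at B3LYP-D3(BJ)/def2-TZVP: it held in eight of ten or more of these steps. Tried on this step: 5.3 kcal/mol expected, 4.6 kcal/mol found at B3LYP-D3(BJ)/def2-TZVP: off by 0.7 kcal/mol, inside the allowance.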